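Let us put the reaction on the board and read it slowly: `FC(F)(F)[C:5]#[N+:3][S-:1].CCN(C)[C:7]#[N:2]>>CCN(C)[c:7]1[s:1][n:3][c:5](C(F)(F)F)[n:2]1`. On the left we have a chain of three atoms, C5, N3 and S1. C5 carries the trifluoromethyl group and is joined to N3 by a triple bond, N3 bears the formal positive charge, and S1, at the other end of the chain, bears the formal negative charge. In the partner, C7 carries a nitrogen with an ethyl and a methyl group on it, and C7 is joined to N2 by a triple bond. N2 is the end of that molecule.

As drawn, from left to right, this step is a 1,3-dipolar cycloaddition of a nitrile sulfide to a nitrile.

Now the right-hand side. The product as drawn has a five-membered ring. Going round it we meet S1, N3, C5, N2 and C7, with the trifluoromethyl group still on C5 and the nitrogen with its ethyl and methyl groups still on C7. Two bonds form: C5-N2 joins the carbon end of the chain to N2, and S1-C7 joins the sulfur end of the chain to C7. C5-N3 and N2-C7 stand in the ring as well, and each of them is drawn as a triple bond on the left. That leaves us with several things to ask of the calculation, and we take them one by one, walking from the reactant end towards the product end.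

We fix our terms at this point. Read every energy as electronic energy at B3LYP-D3(BJ)/def2-SVP in the gas phase unless the sentence names something else, and every barrier as measured from the complex of the two partners. By bond order is meant the Wiberg bond order in the IAO basis, by charge the IAO charge.

Where does the transition state lie? The transition state is reached at 19% of the stretch of the path in which the bonds change. How far have the two forming bonds come at that point? Early or late is judged here by the bond orders: on average the two forming bonds have come 19% of their way at the transition state (early under 40%, late over 60%), which makes it early; the place on the way, in per cent of the stretch, is a second measure. How high is that saddle point above the complex? The calculation gives a barrier above the complex of the two partners, in electronic energy at B3LYP-D3(BJ)/def2-SVP in the gas phase that comes to 7.3 kcal/mol. Beside it stands a barrier above the complex of the two partners, in electronic energy at ωB97M-V/def2-TZVP//B3LYP-D3(BJ)/def2-SVP in the gas phase that comes to 9.5 kcal/mol.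

Next we look at C5-N2, and at S1-C7. At 25% of the stretch of the path in which the bonds change the electronic energy at B3LYP-D3(BJ)/def2-SVP in the gas phase is 6.5 kcal/mol above the complex of the two partners, with C5-N2 at 1.77 Å (bond order 0.53), S1-C7 at 3.20 Å (0.13).

Do the two new bonds change together or one after the other? Along the path S1-C7 lags behind C5-N2. Each new bond has its own place on the stretch: C5-N2 reaches half of its change at 29% of the stretch of the path in which the bonds change, and S1-C7 reaches half of its change at 67% of that stretch. Along the path the bonds change in one stage.

Now we return to S1, the atom with the formal negative charge on the left, and to C7, its new neighbour in the ring. At 100% of the stretch of the path in which the bonds change the electronic energy at B3LYP-D3(BJ)/def2-SVP in the gas phase is 45.0 kcal/mol below the complex of the two partners, with C5-N2 at 1.36 Å (bond order 1.23), S1-C7 at 1.89 Å (1.01). The path goes on beyond the point at 100% of that stretch: the energy there is still 15.5 kcal/mol above the minimum at the product end of the path. The whole step carries a -60.5 kcal/mol reaction energy between the minima at the two ends of the path, in electronic energy at B3LYP-D3(BJ)/def2-SVP in the gas phase.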